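On seeing `C=[CH:4][N:1](C)C.N/[CH:6]=[CH:5]\O>>C=[CH:4][CH:6](N)[CH:5](O)[N:1](C)C`, the forecaster thought of a four-center group transfer. Partner A is `C=[CH:4][N:1](C)C`, which bears N1 and C4, and partner B is `N/[CH:6]=[CH:5]\O`, which bears C5 and C6. As drawn, the product carries N1 on C5 and joins C4 to C6. N1-C4 is lost, C4-C6 and N1-C5 are new bonds, and C5-C6 drops to a single bond. Partner B brings a hydroxyl group on C5 and an amino group on C6, and both groups stay where they are in the product. N1 keeps its two methyl groups, and C4 keeps its double bond to the methylene end.

The forecaster pictured the dimethylamino nitrogen N1 leaving C4 for C5 while C4 and C6 bond to each other, through a four-membered array of these atoms. It reasoned that such a shift would be electronically awkward, on the mistaken premise that the migrating nitrogen would have to bridge two carbons only beginning to bond (N1 bridges C4 and C5, which do not bond to each other). The forecaster argued that the lone pair on nitrogen could relieve this difficulty only in part. It expected a barrier above that of typical cycloadditions. The forecaster expected the same barrier to stay beneath that of a purely thermal hydrocarbon shift, because the lone pair on nitrogen and the push from the hydroxyl and amino groups of partner B should help. At the saddle point the forecaster expected N1-C4 to be clearly stretched and N1-C5 to remain the longer of the two. The forecaster reasoned that trading carbon-nitrogen bonds and replacing a pi bond by a carbon-carbon sigma bond should leave the reaction with no strong energetic bias. It concluded that the transition state should be central and balanced between reactant and product.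

The calculation locates a saddle point with a single imaginary frequency of 449i cm-1. The natural length to examine next belongs to the bond that breaks. The optimised structures have N1-C4 measuring 1.37 Å at the reactant end of the path and N1-C4 measuring 1.52 Å at the transition state. The forecast of 2.05 Å for N1-C4 came out 0.53 Å too long. The next question concerns the new bond to nitrogen. Here the path gives N1-C5 measuring 1.45 Å at the product end of the path and N1-C5 measuring 2.00 Å at the transition state. The forecast of 2.30 Å for N1-C5 came out 0.30 Å too long. For the new carbon-carbon bond, the computed path has C4-C6 measuring 1.51 Å at the product end of the path and C4-C6 measuring 1.81 Å at the transition state.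

By bond order is meant the Wiberg bond order in the IAO basis, by charge the IAO charge, at B3LYP-D3(BJ)/def2-SVP. How far has each bond come at the saddle point? The two new bonds show a bond order of 0.62 for C4-C6 at the transition state and a bond order of 0.40 for N1-C5, and the bond that breaks shows a bond order of 0.89 for N1-C4. The remaining bond of partner B stands at a bond order of 1.08 for C5-C6. C4-C6 has made 62% of its change in bond order, and N1-C5 has made 40% of its change in bond order. N1-C4 has made 26% of its change in bond order. The three forming and breaking bonds have made 43% of their change in bond order on average. The blind forecast that the transition state would be central holds: the saddle point is central. Along the path the bonds change in one stage. Along the path N1-C4 lags behind C4-C6, and along the path N1-C5 changes before N1-C4. Which bonds carry the motion of the imaginary mode? Of the stretching of the three forming and breaking bonds in the imaginary mode, N1-C5 makes up 49%. Of the stretching of the three forming and breaking bonds in the imaginary mode, N1-C4 makes up 4%.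

The atoms at the two ends of the new bond to nitrogen can be followed by their charges. C5, the carbon that receives the nitrogen, has 0.07 e on C5 at the reactant end of the path and 0.18 e on C5 at the transition state. The migrating nitrogen itself has -0.15 e on N1 at the reactant end of the path and -0.13 e on N1 at the transition state.

Which frontier pairing of the separated molecules lies closer? The calculation places the HOMO of partner A at -5.3 eV at B3LYP-D3(BJ)/def2-SVP and the LUMO of partner B at 1.1 eV at B3LYP-D3(BJ)/def2-SVP. The gap from the HOMO of partner A to the LUMO of partner B at B3LYP-D3(BJ)/def2-SVP, 6.3 eV, is smaller than the gap from the HOMO of partner B to the LUMO of partner A at B3LYP-D3(BJ)/def2-SVP, 7.0 eV.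

How much energy does the passage through the saddle point cost? The level is ωB97M-V/def2-TZVP//B3LYP-D3(BJ)/def2-SVP in the gas phase and the energies are given in electronic energy, unless something else is named; a barrier is counted from the separated molecules. Partner A has to be deformed into its shape at the saddle point, and the calculation assigns it an electronic distortion energy of partner A of 27.4 kcal/mol at B3LYP-D3(BJ)/def2-SVP in the gas phase. Partner B, deformed in the same way, carries an electronic distortion energy of partner B of 20.5 kcal/mol at B3LYP-D3(BJ)/def2-SVP in the gas phase. Between the two deformed molecules stands an electronic interaction energy of -1.2 kcal/mol between the two distorted partners at the transition state at B3LYP-D3(BJ)/def2-SVP in the gas phase. The 27.4 kcal/mol of electronic energy to distort partner A, the 20.5 kcal/mol of electronic energy to distort partner B and the electronic interaction energy of -1.2 kcal/mol between them add up to the barrier of 46.7 kcal/mol in electronic energy above the separated molecules at B3LYP-D3(BJ)/def2-SVP in the gas phase. For the reaction as a whole, the computed result is a 52.6 kcal/mol barrier in electronic energy above the separated molecules at ωB97M-V/def2-TZVP//B3LYP-D3(BJ)/def2-SVP in the gas phase. The blind forecast of 38.0 kcal/mol for the barrier in electronic energy above the separated molecules at ωB97M-V/def2-TZVP//B3LYP-D3(BJ)/def2-SVP in the gas phase came out 14.6 kcal/mol too low.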